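Faced with `CC(C)C[C:9]1=[C:1](C)[CH2:7][C:2](=[O:6])[CH2:4]1>>CC(C)C[C:9]([C:1](C)=[CH2:7])=[CH2:4].[C-:2]#[O+:6]`, the forecaster thought that the whole cost would lie in the two strong carbon-carbon single bonds at C2. Reading the drawing for later: the ring has five atoms, C9, C1, C7, C2 and C4. C2 carries O6 as a carbonyl, C9 bears the isobutyl group, C1 bears the methyl group, and C9 and C1 share the ring double bond. On the right of the arrow, C4-C2 and C7-C2 are gone, C4-C9 and C1-C7 rise to double bonds, and C9-C1 drops to a single bond. C2 leaves with O6 as `[C-]#[O+]`, and the open chain `C=C(C)C(=C)CC(C)C` stays behind.

The step drawn here, read from left to right, is a cheletropic loss of carbon monoxide from a cyclic ketone to a diene.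

Back to the forecaster's reasoning, which I want on record before any number. It reasoned that the leaving fragment would gain only a triple bond that it already largely possessed as a carbonyl. The forecaster expected little help from the substituents. The methyl and isobutyl groups should mildly stabilise the developing conjugated system, but they could not change the price of cleaving two bonds. The forecaster concluded that this price would set the barrier.

On geometry, the two breaking bonds should stretch nearly in unison. The forecaster argued that C7-C2 on the methyl side should end up a little longer than C4-C2 on the isobutyl side, since the methyl-bearing end would reorganise with less resistance. Both should lie well beyond a normal single bond and yet far from separation, so the forecaster judged that the transition state would be central.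

Three things to go through, then: the height, the two lengths, the look of the transition state.

Now the calculation. The level is ωB97M-V/def2-TZVP//B3LYP-D3(BJ)/def2-SVP in the gas phase and the energies are given in electronic energy, unless something else is named; a barrier is counted from the minimum at the reactant end of the path. The saddle point carries a single imaginary frequency of 502i cm-1, and the path runs in one stage.

Next, the height. For the overall change there is a reaction energy of 27.5 kcal/mol in electronic energy between the minima at the two ends of the path at ωB97M-V/def2-TZVP//B3LYP-D3(BJ)/def2-SVP in the gas phase. Going on to the saddle point itself, the calculation gives a barrier in electronic energy above the minimum at the reactant end of the path at ωB97M-V/def2-TZVP//B3LYP-D3(BJ)/def2-SVP in the gas phase that comes to 58.8 kcal/mol. The blind forecast of 48.0 kcal/mol for the barrier in electronic energy above the minimum at the reactant end of the path at ωB97M-V/def2-TZVP//B3LYP-D3(BJ)/def2-SVP in the gas phase was 10.8 kcal/mol too low.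

Now the two ring bonds at C2, one side at a time. On the isobutyl side the optimised structures have a C4-C2 distance of 1.53 Å at the reactant end of the path and a C4-C2 distance of 2.11 Å at the transition state. The forecast of 2.15 Å for C4-C2 was 0.04 Å too long, which counts as a hit. On the methyl side they have a C7-C2 distance of 1.53 Å at the reactant end of the path and a C7-C2 distance of 2.13 Å at the transition state. The forecast of 2.20 Å for C7-C2 was 0.07 Å too long, which counts as a hit. Side by side, C4-C2 at the transition state, 2.11 Å, and C7-C2, 2.13 Å, are about the same.

Then the electrons. By bond order is meant the Wiberg bond order in the IAO basis, by charge the IAO charge, at B3LYP-D3(BJ)/def2-SVP. The two ring bonds at C2 stand at a bond order of 0.41 for C4-C2 at the transition state and a bond order of 0.40 for C7-C2. The carbon chain that stays behind shows a bond order of 1.40 for C4-C9, a bond order of 1.41 for C1-C7 and a bond order of 1.35 for C9-C1. The departing unit has a bond order of 2.24 for C2-O6. For the carbon that leaves, the charges are 0.39 e on C2 at the reactant end of the path and 0.20 e on C2 at the transition state. One of the two carbons it leaves behind has -0.31 e on C4 at the reactant end of the path and -0.28 e on C4 at the transition state, and the other has -0.31 e on C7 at the reactant end of the path and -0.28 e on C7 at the transition state.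

How far along is all this? C4-C2 has covered 58% of the way to its product bond order, and C7-C2 has covered 59% of the way to its product bond order. The two breaking bonds have made 58% of their change in bond order on average. C4-C2 makes up 50% of the stretching of the two breaking bonds in the imaginary mode, and C7-C2 makes up 50% of the stretching of the two breaking bonds in the imaginary mode. Along the path C7-C2 and C4-C2 change together, and C7-C2 and C4-C2 are about equally far along at the transition state. Finally, the look of the saddle point: the blind forecast that the transition state would be central holds: the transition state is central.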